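`[N-:8]=[N+:7]=[O:3].Clc1ccccc1C[C:5]#[CH:9]`

Look first at what sits on the reacting atoms. In the three-atom molecule, O3 is one end and N8 the other, with N7 between them, and nothing else is attached. In the alkyne, C9 carries a hydrogen, while C5 carries a methylene group that leads on to a benzene ring with a chlorine on the neighbouring ring carbon. Here is the step as drawn: `[N-:8]=[N+:7]=[O:3].Clc1ccccc1C[C:5]#[CH:9]>>Clc1ccccc1C[c:5]1[o:3][n:7][n:8][cH:9]1`. As drawn, from left to right, this step is a 1,3-dipolar cycloaddition of nitrous oxide to an alkyne.

What must happen? O3 ends up on C5 and N8 on C9, so a five-membered ring closes in the product. O3-C5 and N8-C9 are the two new bonds, C5-C9 drops from a triple to a double bond, and O3-N7 drops to a single bond. At the saddle point the reacting atoms form a ring of five atoms. That saddle point and the minima on both sides were optimised at B3LYP-D3(BJ)/def2-SVP in gas phase. Every other level you meet here is a single point on those geometries.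

So what do you want to know? How high is the barrier at the geometry's own level, what do the other levels give, and by how much do their numbers differ? Unless something else is named, an energy here is an electronic energy at B3LYP-D3(BJ)/def2-SVP in the gas phase, and a barrier is counted from the separated molecules. Start at home: the calculation gives a barrier of 23.1 kcal/mol in electronic energy above the separated molecules at B3LYP-D3(BJ)/def2-SVP in the gas phase. Next comes a barrier of 27.3 kcal/mol in electronic energy above the separated molecules at B3LYP/def2-SVP//B3LYP-D3(BJ)/def2-SVP in the gas phase. And the third level? There you find a barrier of 27.9 kcal/mol in electronic energy above the separated molecules at ωB97X-D/def2-SVP//B3LYP-D3(BJ)/def2-SVP in the gas phase.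

Now turn to the two ends of the step. The geometry's own level has a -46.4 kcal/mol reaction energy in electronic energy between the separate, relaxed molecules of the two sides at B3LYP-D3(BJ)/def2-SVP in the gas phase. The second level has a -41.6 kcal/mol reaction energy in electronic energy between the separate, relaxed molecules of the two sides at B3LYP/def2-SVP//B3LYP-D3(BJ)/def2-SVP in the gas phase. For the third you read a -49.6 kcal/mol reaction energy in electronic energy between the separate, relaxed molecules of the two sides at ωB97X-D/def2-SVP//B3LYP-D3(BJ)/def2-SVP in the gas phase.

Back to the saddle point, and set each barrier against the geometry's own level, in the same order. Going from B3LYP-D3(BJ)/def2-SVP to B3LYP/def2-SVP//B3LYP-D3(BJ)/def2-SVP, in electronic energy in the gas phase, raises the barrier, counted from the separated molecules, by 4.2 kcal/mol. For the third level, going from B3LYP-D3(BJ)/def2-SVP to ωB97X-D/def2-SVP//B3LYP-D3(BJ)/def2-SVP, in electronic energy in the gas phase, raises the barrier, counted from the separated molecules, by 4.8 kcal/mol.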